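`O=[N+]([O-])c1ccc(-c2cc[c:1]([N:8]=[N+:7]=[N-:3])[n:5]c2)cc1`

Bonds first: does N5-N3 have to be made here, and does any bond have to be broken? You can answer that from the drawing: `O=[N+]([O-])c1ccc(-c2cc[c:1]([N:8]=[N+:7]=[N-:3])[n:5]c2)cc1>>O=[N+]([O-])c1ccc(-c2cc[c:1]3[n:8][n:7][n:3][n:5]3c2)cc1`. The step drawn here, read from left to right, is an azide-tetrazole ring closure. What is the molecule on the left? It is a pyridine ring with an azide group on C1, the carbon next to the ring nitrogen N5, and a para-nitrophenyl group on the ring carbon next but one to N5, on the side away from C1. C1 carries no hydrogen: its three neighbours are N5, N8 and a ring carbon. The azide group is an open chain of three nitrogens: N8 is bonded to C1, N7 in the middle carries a formal plus charge, and N3 at the end carries a formal minus charge. On this side, N3 has N7 as its one neighbour, and N5 has two neighbours, C1 and a ring carbon bearing a hydrogen. And the molecule on the right? It is an isomer of the left one, with two fused rings and the same para-nitrophenyl group. The new bond N5-N3 closes a five-membered ring of C1, N8, N7, N3 and N5, four nitrogens and one carbon, and this ring shares C1 and N5 with the six-membered ring. N5 has three neighbours here, and N3 has two, N7 and N5. N7 and N3 carry no formal charge in this drawing. C1-N8, a single bond on the left, is a ring bond on the right. Which bond is gone? None: the right side has one new bond and has lost no link between atoms. One set of geometries, optimised at B3LYP-D3(BJ)/def2-SVP, serves both levels; the comparison is of electronic energies in the gas phase; reaction energies are differences between the reactant and the product, each at its lowest located minimum. For this step the calculation gives a reaction energy of -0.7 kcal/mol at M06-2X/def2-TZVP and of -3.3 kcal/mol at ωB97M-V/def2-TZVP: the reaction energy shifts by -2.6 kcal/mol. For this class (401 counted steps), the median shift is -2.4 kcal/mol and eight of ten fall between -2.9 kcal/mol and -2.2 kcal/mol; among those counted, this step lies inside that span. For a further step in this class, take 2.4 kcal/mol off the value at M06-2X/def2-TZVP, and the result estimates its reaction energy at ωB97M-V/def2-TZVP, with a margin of 0.5 kcal/mol, as far as that span reaches from the median; that margin is on the change of level alone. Worked on this step, -0.7 kcal/mol less 2.4 kcal/mol makes -3.1 kcal/mol, where ωB97M-V/def2-TZVP gives -3.3 kcal/mol, a gap of 0.2 kcal/mol, inside the margin.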